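The ring of atoms in which the bonds change closes at the saddle point of the reaction `C1CO[B:5]([CH2:6][CH:8]=[CH2:7])O1.CC[CH:3]=[O:9]>>CC[C@@H:3]([CH2:7][CH:8]=[CH2:6])[O:9][B:5]1OCCO1`. It holds six atoms, in the sequence B5, C6, C8, C7, C3, O9, and has the shape of a chair. As drawn, from left to right, this step is an allylboration of an aldehyde.

The boron compound `[CH2:7]=[CH:8][CH2:6][B:5]1OCCO1` carries three substituents on B5: two oxygen atoms and the carbon C6. The two oxygen atoms belong to a five-membered ring made of boron, both oxygens and two methylene carbons, which is the cyclic ester of ethylene glycol. The third substituent is the allyl group. In this group C6 is a methylene carbon, C8 bears one hydrogen, C7 is a terminal methylene carbon, and the double bond joins C8 to C7. The aldehyde `CC[CH:3]=[O:9]` is propanal: C3 bears one hydrogen and an ethyl group and is double-bonded to O9. Among the reacting carbons, C3 alone bears an alkyl group, while C6, C7 and C8 bear hydrogen atoms beside their bonds within the allyl chain.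

Two bonds form and one breaks. C7-C3 forms between the terminal carbon of the allyl group and the aldehyde carbon. B5-O9 forms between boron and the aldehyde oxygen. C6-B5 breaks, so the allyl group leaves boron at the carbon through which it was attached. Three further bonds change their order in the same step: C8-C6 rises to a double bond, C7-C8 drops to a single bond, and O9-C3 drops to a single bond. The allyl group is thus attached through the opposite end in the product `[CH2:6]=[CH:8][CH2:7][C@H:3](CC)[O:9][B:5]1OCCO1`. There C7 is a methylene carbon bound to C3, C8 still bears one hydrogen, and C6 is the terminal methylene carbon of the double bond. C3 now carries four different groups, namely hydrogen, the ethyl group, O9 and the chain through C7, and it is a stereocentre with the configuration as drawn. O9 links C3 to B5, and the five-membered ring stays on boron. Boron ends bound to three oxygen atoms, and the product is a cyclic borate ester.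

Energies are electronic, at B3LYP-D3(BJ)/def2-SVP in the gas phase, counted from the complex of the two partners; how far a bond has come means the share made of its change in Wiberg bond order between the path's two ends. 9.1 kcal/mol is the barrier, -33.4 kcal/mol the reaction energy. At the saddle point C7-C3 measures 2.32 Å (bond order 0.27), B5-O9 measures 1.57 Å (bond order 0.67) and C6-B5 measures 1.71 Å (bond order 0.72). At the saddle point the three forming and breaking bonds have come 36% of their way on the mean; its class, 67 steps computed alike, has a median of 38%, with eight of ten from 29% to 45%: this step lies inside that span. Halved at the median of their reaction energies, -36.4 kcal/mol, these steps show a median of 34% at the saddle points of the more downhill half and of 43% in the other half: in this class the bonds have come less far at the saddle points of the more downhill steps; this step is of the less downhill half. The 87 classes computed alike, cut in three by their median reaction energies: in the most downhill third (-107.9 kcal/mol to -31.5 kcal/mol) the classes' saddle points lie at a median of 27%, in the middle third at 39%, in the third at the uphill end (-9.5 kcal/mol to +39.7 kcal/mol) at 51%; this step's class, at -36.4 kcal/mol, is of the first third; for related steps textbooks know this direction, the more downhill the earlier the saddle point, as the Hammond postulate.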